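Student: How much does the barrier of this step depend on the way it is calculated, and what do I allow for on a next step of its kind?

Tutor: Begin with what sits on the reacting atoms in the reaction as drawn: `CC(=O)/[CH:5]=[N+:4](\C)[CH2-:9].FC(F)(F)[CH:7]=[CH2:2]>>CC(=O)[C@H:5]1[N:4](C)[CH2:9][CH2:2][C@@H:7]1C(F)(F)F`. The step drawn here, read from left to right, is a 1,3-dipolar cycloaddition of an azomethine ylide to an alkene. The azomethine ylide `[CH2-:9]/[N+:4](C)=[CH:5]/C(C)=O` has a core chain of three atoms, C5, N4 and C9. C5 carries one hydrogen and an acetyl group, and a double bond joins it to N4. N4 bears the formal positive charge and a methyl group. C9 is a methylene end with the formal negative charge, drawn with a single bond to N4. The alkene `[CH2:2]=[CH:7]C(F)(F)F` is the other partner. Its double bond joins C7 and C2. C7 carries one hydrogen and a trifluoromethyl group, and C2 is a methylene end with two hydrogens. Two bonds form in this step. C5-C7 forms between the carbon with the acetyl group and the carbon with the trifluoromethyl group. C9-C2 forms between the two methylene ends. C7-C2 and C5-N4 each drop to a single bond. The product `CC(=O)[C@@H:5]1[C@@H:7](C(F)(F)F)[CH2:2][CH2:9][N:4]1C` is a five-membered ring that holds one nitrogen and four carbons. In it N4 is a neutral ring nitrogen with its methyl group, C5 bears the acetyl group and C7 bears the trifluoromethyl group, and C5 and C7 are each a stereocentre as drawn. The transition state of this step is the exo one, with the carbonyl of the acetyl group s-cis to the C5-N4 double bond.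

Geometries from B3LYP-D3(BJ)/def2-SVP; on them electronic energies in the gas phase, barriers from the complex of the two partners. From the separated molecules this step's barrier at M06-2X/def2-TZVP reads -0.2 kcal/mol: the minus sign means that the saddle point lies below them; they first bind to a complex 5.0 kcal/mol below them, and from that complex the barriers here are counted. 4.8 kcal/mol at M06-2X/def2-TZVP, 4.5 kcal/mol at ωB97M-V/def2-TZVP: this step's barrier moves by -0.3 kcal/mol between the two. Eight of ten of the 308 steps of its class computed alike show a move between -0.6 kcal/mol and +0.2 kcal/mol, with a median of -0.3 kcal/mol: this step lies inside that span. The class's median move, -0.3 kcal/mol, is small: what counts on a next step of this class computed alike is the allowance: the barrier at M06-2X/def2-TZVP with the median added came within 0.5 kcal/mol of the barrier at ωB97M-V/def2-TZVP in eight of ten or more of these steps. For this step too the sum came within the allowance: 4.5 kcal/mol, 0.0 kcal/mol from its barrier at ωB97M-V/def2-TZVP; taken as it is, the barrier at M06-2X/def2-TZVP misses that at ωB97M-V/def2-TZVP by 0.3 kcal/mol; this step is one of the 308 steps counted.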